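In the reaction `F/[CH:4]=[CH:1]/COC/[CH:5]=[CH:3]/[CH:9]=[CH2:8]>>F[C@@H:4]1[CH2:8][CH:9]=[CH:3][C@H:5]2COC[C@H:1]21`, fluorine sits on C4, one end of the C4-C1 double bond, and C1 at the opposite end carries a methylene group of an ether link. The link has three atoms, methylene, oxygen and methylene, and the other methylene is bonded to C5. C5 is one end of a conjugated diene, C5, C3, C9 and C8, in which the C3-C5 and C8-C9 double bonds are joined by the single bond C9-C3. The opposite end of the diene, C8, is an unsubstituted methylene carbon. Both C4-C1 and C3-C5 are drawn as trans double bonds. One molecule therefore contains a diene and a fluoroalkene, the components of an intramolecular Diels-Alder reaction. The product can be read off the drawing. C5-C1 forms, and with the three atoms of the link it closes a five-membered ring. C8-C4 forms in the same step, and the carbons C4, C8, C9, C3, C5 and C1 make up a six-membered ring. The two rings share C5-C1. C9-C3 rises to a double bond, the one double bond of the product. C8-C9 drops to a single bond, C3-C5 drops to a single bond, and C4-C1 drops to a single bond. Fluorine stays on C4, which now stands next to the ring methylene C8 and the fusion carbon C1. C1, C4 and C5 are drawn as defined stereocentres. Neither the carbon-fluorine bond nor the two carbon-oxygen bonds are among the bonds that change. How high is the barrier of this step? No structure was relaxed in a solvent: each number there rests on single points at the gas-phase geometries and is set against the gas phase; energies are electronic, at B3LYP-D3(BJ)/def2-SVP, the barrier counted from the minimum at the reactant end of the path; 0.5 kcal/mol or less counts as about the same. For the formation of C8-C4 and C5-C1 the calculation finds a barrier of 21.2 kcal/mol in the gas phase. In acetonitrile the conductor-like model lowers the barrier by 0.2 kcal/mol and SMD lowers it by 0.4 kcal/mol: both count as about the same as in the gas phase. In toluene the conductor-like model lowers the barrier by 0.1 kcal/mol and SMD lowers it by 0.3 kcal/mol: both count as about the same as in the gas phase. Between the two solvents in the conductor-like model the barrier differs by 0.1 kcal/mol, which counts as about the same. By charge is meant the IAO charge. The labelled atoms are the carbons C1, C3, C4, C5, C8 and C9 of the fluoroalkene and the diene as drawn, and at them C8-C4 and C5-C1 form, C9-C3 rises to a double bond, and C8-C9, C3-C5 and C4-C1 drop to single bonds. At the transition state the labelled atoms bear about as much charge, signs aside, as at the reactant end of the path. Of every 100 steps computed alike whose labelled atoms bear about as much charge, signs aside, at the transition state, acetonitrile in the conductor-like model lowers the barrier in 48, leaves it about the same in 35 and raises it in 17: this step is one of the 35 with about the same barrier; in SMD acetonitrile leaves this step's barrier about the same.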